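Which bonds change in `C[N+:6](C)([C@@H:3](CCc1ccco1)[CH3:2])[O-:8]>>c1coc(CC[CH:3]=[CH2:2])c1.C[N:6](C)[OH:8]`, and what sits at the atoms involved?

The step drawn here, read from left to right, is a Cope elimination.

One bond forms and two break: H2-O8 forms and H2-C2 breaks as H2 passes from C2 to O8, and C3-N6 breaks. Now let us read the reactant patiently, atom by atom. It is an amine oxide. N6 carries a formal positive charge and two methyl groups, and it is bonded to C3 and to O8, which carries a formal negative charge. C3 is a stereocentre: besides N6, it bears one hydrogen, the methyl carbon C2 and a two-carbon chain that ends at a furan ring. H2 is one of the three hydrogens on C2. Turn next to the products. One is dimethylhydroxylamine, in which N6 bears two methyl groups and O8 bears the former H2, with no formal charge on either atom. The other is an alkene: C2-C3 rises to a double bond, with C2 as a methylene end and C3 bearing one hydrogen and the chain to the furan ring.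

Barriers are told in electronic energy, at B3LYP-D3(BJ)/def2-SVP; a barrier is counted from the reactant at its lowest located minimum; no structure was relaxed in a solvent model: each such model acts on the gas-phase geometries as they are. For this step a barrier of 19.1 kcal/mol in the gas phase stands beside one of 23.1 kcal/mol in a conductor-like polarizable continuum model of acetonitrile: the change of medium shifts the barrier by +4.0 kcal/mol. With 73 steps of this class counted, the shift of the barrier has +4.5 kcal/mol as its median and +2.5 kcal/mol to +5.5 kcal/mol as the span of eight in ten; this step, itself counted, lies within that span. When a further step of the class is taken up, the class's rule gives that step's barrier in the conductor-like model of acetonitrile as the one in the gas phase plus 4.5 kcal/mol, the margin being 2.0 kcal/mol, the span's greatest distance from the median; what the margin covers is the shift's spread among the counted steps, not a model's error. Worked through for this step, 19.1 kcal/mol plus 4.5 kcal/mol equals 23.6 kcal/mol; the calculation in the conductor-like model of acetonitrile gives 23.1 kcal/mol; the gap, 0.5 kcal/mol, lies inside the margin; the barrier in the gas phase, left as it is, lies 4.0 kcal/mol from the value computed in the conductor-like model of acetonitrile. B3LYP-D3(BJ)/def2-SVP puts this step's gas-phase barrier too low: on the same geometries ωB97M-V/def2-TZVP gives 26.4 kcal/mol.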